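`COC(OC)[CH2:3][OH:6].CC(C)[CH:9]=[O:1]>>COC(OC)[CH:3]=[O:6].CC(C)[CH2:9][OH:1]`

`Brc1ccc([CH2:3][OH:6])cc1.CC(C)[CH:9]=[O:1]>>Brc1ccc([CH:3]=[O:6])cc1.CC(C)[CH2:9][OH:1]`

Read from left to right, both reactions drawn here are of one class: each is an uncatalysed transfer of two hydrogens from an alcohol to a carbonyl group.

The one change between the two drawings is the group on C3. In the dimethoxymethyl member that group is a carbon carrying two methoxy groups and a hydrogen; in the 4-bromophenyl member it is a benzene ring with bromine at the position opposite C3. In each member the group is bonded directly to C3, an atom at which a bond breaks, and the methoxy oxygens and the bromine stand further off from the reacting atoms.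

C3 is the alcohol carbon of a primary alcohol: it holds O6, which carries H6, along with H3 and another hydrogen that stays put. The other molecule is the same in both members: isobutyraldehyde, with C9 as its carbonyl carbon, double-bonded to O1 and bearing an isopropyl group and a hydrogen.

Two bonds form and two break, the same ones in both members. H3-C3 breaks and H3-C9 forms; O6-H6 breaks and H6-O1 forms. C3-O6 rises to a double bond, and C9-O1 drops to a single bond.

C3 ends up as an aldehyde carbon: the dimethoxymethyl member gives dimethoxyacetaldehyde, and the 4-bromophenyl member gives a benzaldehyde with the bromine opposite C3. The other product in each is isobutyl alcohol, with the former H3 on C9 and the former H6 on O1.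

The two barriers have the same kind of zero: the separated molecules; two barriers that lie 1.0 kcal/mol or less apart count as too close to call; every barrier below is an electronic energy at B3LYP-D3(BJ)/def2-SVP; the geometries come from the gas phase for both media.

In the gas phase one finds a barrier of 20.6 kcal/mol for the dimethoxymethyl member and of 16.3 kcal/mol for the 4-bromophenyl member: the 4-bromophenyl member has the lower barrier, by 4.3 kcal/mol.

The dimethoxymethyl member's barrier stands at 22.2 kcal/mol and the 4-bromophenyl member's at 17.7 kcal/mol in a conductor-like polarizable continuum model of toluene, a gap of 4.5 kcal/mol with the 4-bromophenyl member as the lower.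

Set against the gas phase, the conductor-like model of toluene moves the dimethoxymethyl member's barrier by +1.6 kcal/mol and the 4-bromophenyl member's by +1.4 kcal/mol; the gap, the 4-bromophenyl member's barrier less the dimethoxymethyl member's, goes from -4.3 kcal/mol to -4.5 kcal/mol: a move of 0.2 kcal/mol.

Across 250 counted pairs of 226 reactions in this class, the sizes of the moves have these medians: 1.4 kcal/mol for a barrier, 0.2 kcal/mol for a gap; for eight of ten gaps the move is 0.5 kcal/mol or less; counted over the 136 pairs whose gap is called in the gas phase: the same order in the conductor-like model of toluene in 121, the other order in none, too close to call in 15; the count takes in this pair too.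

When a further pair of the class is taken up, what the gap is in the gas phase serves as the estimate in the conductor-like model of toluene, and eight of ten stay within 0.5 kcal/mol of that; against a gap's 0.2 kcal/mol, a barrier's own median move is 1.4 kcal/mol: twice as much or more; what is counted is what the change of medium does to a pair's gap, not the error of the continuum model.

The gap of this pair moves by 0.2 kcal/mol, which lies within the 0.5 kcal/mol that covers eight cases of ten; the pair's order holds: the 4-bromophenyl member has the lower barrier in the gas phase and in the conductor-like model of toluene.

How often such an estimate holds was counted on some computed cases of the class; for further cases it may hold less often.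

Outside that comparison, on the same geometries, the more reliable ωB97M-V/def2-TZVP gives gas-phase barriers of 29.1 kcal/mol for the dimethoxymethyl member and 25.4 kcal/mol for the 4-bromophenyl member.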